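In `[CH2:1]=[CH:6][CH2:2][B:5]1OCCO1`, the boron atom B5 belongs to a five-membered ring and is bound there to two oxygens. Its third bond goes to C2, the methylene end of the allyl chain, which runs on through C6 to the terminal carbon C1. In `[O:3]=[CH:7]C(F)F`, the aldehyde carbon C7 carries the difluoromethyl group and is double-bonded to O3. The step drawn here, read from left to right, is an allylboration of an aldehyde. Read from the drawn structures, C1-C7 forms, B5-O3 forms and C2-B5 breaks. The bond C6-C2 rises to a double bond, while C1-C6 and O3-C7 each drop to a single bond. The reacting atoms form a ring of six atoms, arranged in a chair at the transition state.

The forecaster reasoned that lone pairs on the two ring oxygens would temper the Lewis acidity of boron and raise the barrier. It reasoned that the two fluorines would make the carbonyl carbon easier to attack but the carbonyl oxygen a poorer donor to boron. The forecaster concluded that the barrier would come from the balance of these opposing influences. The forecaster judged that trading a carbon-boron bond and the carbonyl pi bond for a boron-oxygen bond and a carbon-carbon single bond would be clearly exothermic. It expected the electron-poor aldehyde to deepen the well further.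

For what follows, energies are given in electronic energy at ωB97M-V/def2-TZVP//B3LYP-D3(BJ)/def2-SVP in the gas phase, unless something else is named, and a barrier is counted from the separated molecules. Reaching the saddle point costs a 3.2 kcal/mol barrier in electronic energy above the separated molecules at ωB97M-V/def2-TZVP//B3LYP-D3(BJ)/def2-SVP in the gas phase. The blind forecast of 14.0 kcal/mol for the barrier in electronic energy above the separated molecules at ωB97M-V/def2-TZVP//B3LYP-D3(BJ)/def2-SVP in the gas phase was 10.8 kcal/mol too high.

Zero-point energy is the vibrational energy that a molecule keeps even at absolute zero. Going from electronic energy to electronic energy with zero-point energy at B3LYP-D3(BJ)/def2-SVP in the gas phase raises the barrier, counted from the separated molecules, by 1.9 kcal/mol. That leaves a 5.1 kcal/mol barrier in electronic energy with zero-point energy above the separated molecules at ωB97M-V/def2-TZVP//B3LYP-D3(BJ)/def2-SVP in the gas phase. Enthalpy is the next kind of energy: going from electronic energy to enthalpy at B3LYP-D3(BJ)/def2-SVP in the gas phase moves the barrier, counted from the separated molecules, by 0.6 kcal/mol, which counts as about the same. Its barrier stands as a 3.8 kcal/mol barrier in enthalpy above the separated molecules at ωB97M-V/def2-TZVP//B3LYP-D3(BJ)/def2-SVP in the gas phase. Free energy comes next, and going from electronic energy to free energy (harmonic, 1 atm) at B3LYP-D3(BJ)/def2-SVP in the gas phase raises the barrier, counted from the separated molecules, by 17.9 kcal/mol. The climb then stands as a 21.1 kcal/mol barrier in free energy (harmonic, 1 atm) above the separated molecules at ωB97M-V/def2-TZVP//B3LYP-D3(BJ)/def2-SVP in the gas phase. The treatment of low modes is a further choice, and it yields a 20.2 kcal/mol barrier in free energy (low modes after Grimme, 1 atm) above the separated molecules at ωB97M-V/def2-TZVP//B3LYP-D3(BJ)/def2-SVP in the gas phase. The standard state is the remaining choice, which brings a 19.2 kcal/mol barrier in free energy (harmonic, 1 M) above the separated molecules at ωB97M-V/def2-TZVP//B3LYP-D3(BJ)/def2-SVP in the gas phase. Its counterpart with the Grimme treatment is an 18.3 kcal/mol barrier in free energy (low modes after Grimme, 1 M) above the separated molecules at ωB97M-V/def2-TZVP//B3LYP-D3(BJ)/def2-SVP in the gas phase.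

Over the whole step, the calculation arrives at a reaction energy in electronic energy between the separate, relaxed molecules of the two sides at ωB97M-V/def2-TZVP//B3LYP-D3(BJ)/def2-SVP in the gas phase that comes to -48.9 kcal/mol. The blind forecast of -25.0 kcal/mol for the reaction energy in electronic energy between the separate, relaxed molecules of the two sides at ωB97M-V/def2-TZVP//B3LYP-D3(BJ)/def2-SVP in the gas phase was 23.9 kcal/mol too high.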